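Notes to self, starting with what sits on and next to the reacting atoms in the drawing: `CC(C)=[C:9]1[O:6][C:1](=O)[C@H:2]1c1ncco1>>CC(C)=[C:9]=[O:6].O=[C:1]=[CH:2]c1ncco1`. As drawn, from left to right, this step is a [2+2] cycloreversion of a 4-alkylidene beta-lactone to two ketenes.

The reactant is one molecule built on a four-membered ring, and the ring runs C9, O6, C1, C2 and back to C9. C1 is the lactone carbonyl carbon: it carries an exocyclic oxygen, unlabelled, which stays on C1 in the product. O6 is the ring oxygen, bonded to C1 on one side and to C9 on the other, and C1 and O6 make up the ester link. C9 is the alkylidene carbon, with a double bond out of the ring to an unlabelled carbon bearing two methyl groups. C2 is the one stereocentre, drawn with a single hydrogen, and it also carries an oxazole ring, joined through the ring carbon that stands between the ring nitrogen and the ring oxygen. None of the oxazole atoms is labelled.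

Two ring bonds break, C2-C9 and C1-O6, and they are opposite sides of the ring. The other two ring bonds stay, and each rises to a double bond. With O6-C9 double, O6 is now the carbonyl oxygen of `CC(C)=[C:9]=[O:6]`, where C9 bears two double bonds, one to O6 and one to the dimethyl carbon. With C2-C1 double, the second ketene is `O=[C:1]=[CH:2]c1ncco1`: C1 bears two double bonds, and C2 bears its hydrogen and the oxazole ring. The stereocentre at C2 is gone, and the four-membered ring with it.

Electronic energies in the gas phase, barriers from the reactant at its lowest located minimum; both levels on geometries from B3LYP-D3(BJ)/def2-SVP. At B3LYP/def2-SVP this step's barrier is 56.4 kcal/mol, at B3LYP-D3(BJ)/def2-SVP 55.4 kcal/mol: a move by -1.0 kcal/mol. Over 42 steps of the class, computed alike, that change has a median of -1.3 kcal/mol; its middle eight tenths run from -1.9 kcal/mol to -1.0 kcal/mol: this step lies at the upper edge of that span. For a next step of this class computed alike: add the class's median to the barrier at B3LYP/def2-SVP and allow for 0.6 kcal/mol: in eight of ten or more of these steps the sum lay that near the barrier at B3LYP-D3(BJ)/def2-SVP. For this step the sum is 55.1 kcal/mol and the barrier at B3LYP-D3(BJ)/def2-SVP 55.4 kcal/mol: 0.3 kcal/mol apart, within the allowance; with nothing added the two barriers lie 1.0 kcal/mol apart; this step is one of the 42 steps counted.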